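In `COC(=O)C1CC[C:4](=[O+:2][O-:6])[CH2:7]C1>>COC(=O)[C@H]1CC[C:4]([O:2][OH:6])=[CH:7]C1`, a six-membered carbocycle carries a carbonyl oxide unit at C4, and the methylene carbon C7 stands next to it in the ring. The step drawn here, read from left to right, is a 1,4-shift of a hydrogen from the syn alkyl group of a carbonyl oxide to its end oxygen. C4 is doubly bonded to O2, which bears a formal positive charge, and O2 is singly bonded to the end oxygen O6, which bears a formal negative charge. C7 bears two hydrogens, H7 among them, and is bonded to C4 and to a ring methylene group. C4 also bears a second ring methylene group. A methyl ester group sits on the ring carbon three bonds from C4 along either path round the ring. The H7-C7 bond breaks and the H7-O6 bond forms. The C4-O2 bond drops to a single bond and the C7-C4 bond rises to a double bond. The product is a ring alkene with a hydroperoxide group on C4: O6 now bears the former H7, C7 bears one hydrogen, and neither oxygen carries a formal charge. The geometries come from B3LYP-D3(BJ)/def2-SVP; the barriers, electronic energies in the gas phase, count from the reactant at its lowest located minimum. At B3LYP-D3(BJ)/def2-SVP this step's barrier is 14.9 kcal/mol, at ωB97M-V/def2-TZVP 14.5 kcal/mol: a move by -0.4 kcal/mol. In its class 63 steps are computed alike, median move 0.0 kcal/mol; eight of ten moves range from -0.9 kcal/mol to +0.8 kcal/mol: this step lies inside that span. Little comes from the class's median move, 0.0 kcal/mol, so look to the allowance; for a next step computed alike, put the ωB97M-V/def2-TZVP barrier at the B3LYP-D3(BJ)/def2-SVP barrier plus the class's median, allowance 0.9 kcal/mol: eight of ten or more of the steps counted came within the allowance. By themselves this step's two barriers differ by 0.4 kcal/mol; adding the median gives 14.9 kcal/mol and leaves 0.4 kcal/mol: within the allowance. This step is one of the 63 steps counted.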